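`COC(=O)C[S@@:9](=O)[O:2][CH2:4][CH:5]=[C:3](C)C`

A: Begin with the ring of five atoms in which the bonds change: S9, O2, C4, C5 and C3. Here is the step as drawn: `COC(=O)C[S@@:9](=O)[O:2][CH2:4][CH:5]=[C:3](C)C>>COC(=O)C[S:9](=O)(=[O:2])[C:3](C)(C)[CH:5]=[CH2:4]`.

B: What do we call it?

A: As drawn, from left to right, this step is a [2,3] rearrangement of an allyl sulfinate to an allyl sulfone.

B: Take me round the left side.

A: S9 carries the methylene that leads to the ester group, one doubly bound oxygen, and O2. O2 is tied to C4, a methylene end. C4 is bonded to C5, and C5 is doubly bonded to C3, which bears two methyl groups.

B: And the right side?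

A: C3 still bears both methyl groups, and it is now bound to S9. The sulfur has two doubly bound oxygens, and C4 is a methylene end of a terminal alkene.

B: Then list the changes.

A: C3-S9 forms. C4-O2 breaks. C3-C5 drops to a single bond. C5-C4 rises to a double bond. O2-S9 rises to a double bond.

B: That leaves four questions. How high is the saddle point? From which minimum is its height counted? How far does the figure move between levels on one set of geometries? And where does the step end in energy?

A: We need a convention for that: what follows is electronic energy at ωB97M-V/def2-TZVP on geometries from B3LYP-D3(BJ)/def2-SVP in the gas phase, with each barrier counted from the reactant at its lowest located minimum, wherever nothing else is named. On this convention, the saddle point has a barrier of 31.7 kcal/mol above the reactant at its lowest located minimum, in electronic energy at ωB97M-V/def2-TZVP//B3LYP-D3(BJ)/def2-SVP in the gas phase.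

B: Is that the only place to start the count?

A: The minimum at the reactant end of the path is a starting point of its own. Counted from there, the saddle point has a barrier of 31.5 kcal/mol above the minimum at the reactant end of the path, in electronic energy at ωB97M-V/def2-TZVP//B3LYP-D3(BJ)/def2-SVP in the gas phase.

B: Now keep the geometries and change the level.

A: On the geometries optimised at B3LYP-D3(BJ)/def2-SVP, the saddle point's and those of the minima on both sides, the barrier in electronic energy above the reactant at its lowest located minimum in the gas phase comes to 31.3 kcal/mol at B3LYP-D3(BJ)/def2-SVP, 31.3 kcal/mol at B3LYP/6-31G(d), 30.3 kcal/mol at B3LYP-D3(BJ)/6-31G(d), 37.6 kcal/mol at ωB97X-D/def2-SVP and 31.7 kcal/mol at ωB97M-V/def2-TZVP.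

B: Set each against the level of the geometries.

A: Going from B3LYP-D3(BJ)/def2-SVP to B3LYP/6-31G(d)//B3LYP-D3(BJ)/def2-SVP, in electronic energy in the gas phase, moves the barrier, counted from the reactant at its lowest located minimum, by 0.0 kcal/mol: the two values count as about the same.

B: The next one?

A: Going from B3LYP-D3(BJ)/def2-SVP to B3LYP-D3(BJ)/6-31G(d)//B3LYP-D3(BJ)/def2-SVP, in electronic energy in the gas phase, moves the barrier, counted from the reactant at its lowest located minimum, by 1.0 kcal/mol: the two values count as about the same.

B: And the remaining one on that basis set?

A: Going from B3LYP-D3(BJ)/def2-SVP to ωB97X-D/def2-SVP//B3LYP-D3(BJ)/def2-SVP, in electronic energy in the gas phase, raises the barrier, counted from the reactant at its lowest located minimum, by 6.3 kcal/mol.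

B: Where does the step lead?

A: One count shows a reaction energy that comes to -7.8 kcal/mol between the minima at the two ends of the path, in electronic energy at ωB97M-V/def2-TZVP//B3LYP-D3(BJ)/def2-SVP in the gas phase.

B: The other shows a reaction energy that comes to 4.2 kcal/mol between the minima at the two ends of the path, in electronic energy at B3LYP-D3(BJ)/def2-SVP in the gas phase.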